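Which of these two axes turns at the lower cost? Start with the groups that sit beside each one. `O(C)c1[cH:4][c:6]([c:5]([O:7]C)cc1)-[c:2]1[n:3]c2sccn2[c:1]1/C=N/N=C(N)N`, compound P, turns about C6-C2. Of the four atoms beside the axis of compound P, C4 bears a hydrogen, C5 bears a methoxy group, N3 is bare and C1 bears an alkene or imine carbon. The benzene ring holds a second methoxy group away from the axis, and the partner is the five-membered imidazole half of a fused ring system with sulfur in its other half. The imine chain on C1 ends on a carbon bearing two amino groups.

`[CH:13](\[c:9]1ccc[cH:10][c:14]1-[c:19]1[c:8]([O:12]C)ccc(F)[cH:18]1)=[N:15]/NC[C@H]1C[C@@H](C(=O)O)CNC1`, compound Q, turns about C19-C14. Around C19-C14 of compound Q, C8 bears a methoxy group, C18 bears a hydrogen, C9 bears an alkene or imine carbon and C10 bears a hydrogen. Its benzene ring holds a fluorine on the carbon next to C18, and the partner is a second benzene ring. C13 is double-bonded to N15, and that chain leads through a methylene group to a six-membered ring holding a ring nitrogen and a carboxylic acid.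

Put the axes together. Each has a methoxy group and a hydrogen on a benzene ring facing a partner ring with an imine carbon beside the axis; the difference there is N3 in compound P where compound Q has C10 with its hydrogen. The step, each time, is the passage of two joined aromatic rings through a common plane. Both paths run from a first minimum over a saddle point to a second minimum. The structures and energies stem from OrbMol v2, which is a neural network potential.

Take compound P first, and watch which atoms pass which. At the saddle point C5 of compound P faces N3 and C4 faces C1. At the saddle point the angle between the two ring planes of compound P comes to 6°; it is about 60° before the turn and about 60° after the turn. Where C5 of compound P passes N3, O7···N3 closes to 2.62 Å at the saddle point. Barriers start from the first minimum, in gas-phase electronic energy. The path crosses a saddle point 7.4 kcal/mol above the start for compound P. Each barrier comes from one starting conformer only. The end of compound P lies at 0.1 kcal/mol against the start, which counts as level.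

Now follow compound Q through the same kind of turn. Going through the plane brings C8 of compound Q past C10 and C18 past C9. Before the turn the twist of one ring against the other of compound Q is about 65°, at the transition state 7°, after the turn about 70°. The torsion C8-C19-C14-C9 of compound Q is 172° at the transition state. Where C8 of compound Q passes C10, the nearest approach is O12···H10 at 1.96 Å. At the transition state, where C18 of compound Q meets C9, H18···H13 is down to 1.98 Å. At the saddle point the angle C8-C19-C14 of compound Q comes to 125°; it is 121° before the turn and 121° after the turn. The second turn meets a 15.9 kcal/mol barrier for compound Q. The end of compound Q lies at 0.9 kcal/mol against the start, which counts as level. The potential approximates ωB97M-V/def2-TZVPD. C9-C13 of compound Q turns as well on the way. One saddle point was located per molecule, and others may exist. Set the two paths side by side. These molecules differ in more than the groups next to the axis. Now to your question. Compound P passes over a barrier 8.5 kcal/mol lower than that of compound Q.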